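Two bonds have to be made in `CO[CH:4]=[C:6]=O.C[C:2](Cl)=[C:3]=O>>CO[C@H:4]1[C:6](=O)[C@@:2](C)(Cl)[C:3]1=O`, C4-C3 and C6-C2, and C4-C6 and C2-C3, both double bonds, have to end as single bonds, with no bond broken outright.

The step drawn here, read from left to right, is a [2+2] cycloaddition of two ketenes to a cyclobutane-1,3-dione.

What are the two molecules? Look at the left side with me. One is `CO[CH:4]=[C:6]=O`, methoxyketene. Its substituted end is C4, which carries the methoxy group, attached through oxygen, and one hydrogen. The double bond from C4 runs to C6, the central carbon of this ketene, and C6 bears the ketene oxygen and nothing else beyond C4. The partner is `C[C:2](Cl)=[C:3]=O`. Where does the chlorine sit? On C2, beside a methyl group, and C2 carries no hydrogen. The double bond from C2 runs to C3, the central carbon of this ketene, and C3 in turn bears its oxygen and nothing else beyond C2.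

Which atom meets which? C4, the substituted end of methoxyketene, bonds to C3, the central carbon of its partner. C6, the central carbon of methoxyketene, bonds to C2, the substituted end of the partner. Each new bond therefore joins a substituted end to a central carbon.

What is new in the product? You now have a four-membered carbon ring, running C4, C3, C2, C6 and back to C4. C3 and C6 are its two carbonyl carbons, and C4 and C2 separate them. C4 now bears the methoxy group and the hydrogen, C2 the methyl group and the chlorine, and the product is drawn with a defined configuration at both.

Barriers from the separated molecules, in electronic energy, in the gas phase, on geometries optimised at B3LYP-D3(BJ)/def2-SVP.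

At M06-2X/def2-TZVP this step's barrier is 8.8 kcal/mol, at ωB97M-V/def2-TZVP 9.2 kcal/mol: a move by +0.4 kcal/mol.

The class's own record, 99 steps computed alike: a median move of -0.4 kcal/mol, eight of ten from -1.3 kcal/mol to +0.2 kcal/mol: this step lies over the upper end of that span.

A small median move, -0.4 kcal/mol: what counts on a next step of this class computed alike is the allowance, 0.9 kcal/mol around the barrier at M06-2X/def2-TZVP with the median added: it held in eight of ten or more of these steps.

On this step itself 8.8 kcal/mol with the median added gives 8.4 kcal/mol, 0.8 kcal/mol from the 9.2 kcal/mol at ωB97M-V/def2-TZVP: within that allowance; that allowance is the span's longer side: a step can lie beyond the nearer end of the span and within the allowance; taken as it is, the barrier at M06-2X/def2-TZVP misses that at ωB97M-V/def2-TZVP by 0.4 kcal/mol; this step is itself among the 99 steps counted.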